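Bonds to make and break in `FC(F)(F)[c:2]1nc[cH:1][n:4][n:5]1.CC(=O)C(C)(C)[C:7]#[CH:3]>>CC(=O)C(C)(C)[c:7]1[c:2](C(F)(F)F)nc[cH:1][cH:3]1.[N:4]#[N:5]`: C2-C7 and C1-C3 form, C2-N5 and N4-C1 break. As drawn, from left to right, this step is a Diels-Alder reaction of a triazine or pyridazine with an alkyne in which dinitrogen leaves in the same kinetic step. From the saddle point the path followed at this level leads down to the aromatic ring and dinitrogen and passes the bicyclic adduct's geometry without stopping at a minimum. Start with the triazine, `FC(F)(F)[c:2]1nc[cH:1][n:4][n:5]1`: a six-membered ring that runs C2, N5, N4, C1, then an unlabelled carbon bearing hydrogen, then an unlabelled nitrogen that closes back onto C2. C2 bears the trifluoromethyl group, and C1 bears a hydrogen. These two carbons stand opposite each other across the ring, with the bonded pair N5 and N4 on one side between them. The alkyne, `[CH:3]#[C:7]C(C)(C)C(C)=O`, is terminal, and C7-C3 is its triple bond. C3 bears a hydrogen, while C7 bears a quaternary carbon carrying two methyl groups and an acetyl group. The pairing as drawn joins C7 to the carbon with the trifluoromethyl group and C3 to the carbon with the hydrogen. N5 and N4 leave the ring as `[N:4]#[N:5]`, joined by a triple bond. What is new in `CC(=O)C(C)(C)[c:7]1[cH:3][cH:1]cn[c:2]1C(F)(F)F` is a pyridine ring, in which C7 and C3 stand where N5 and N4 stood. Its one nitrogen is the unlabelled atom, bonded to C2, and C2 now has C7 as its other ring neighbour. C7 holds the quaternary carbon, and C3 and C1 each bear a hydrogen. The geometries come from B3LYP-D3(BJ)/def2-SVP; the barriers, electronic energies in the gas phase, count from the separated molecules. The barrier of this step: 27.0 kcal/mol at M06-2X/def2-TZVP; 26.2 kcal/mol at ωB97M-V/def2-TZVP; the move, -0.8 kcal/mol. In its class 296 steps are computed alike, median move -0.5 kcal/mol; eight of ten are found in the span from -1.0 kcal/mol to -0.1 kcal/mol: this step lies inside that span. In the median the class hardly moves, by -0.5 kcal/mol: what matters is the allowance; for a next step computed alike, put the ωB97M-V/def2-TZVP barrier at the M06-2X/def2-TZVP barrier plus the class's median, allowance 0.5 kcal/mol: the sum lay that near in eight of ten or more of the steps counted. By themselves this step's two barriers differ by 0.8 kcal/mol; the sum with the median is 26.5 kcal/mol, 0.3 kcal/mol the distance left: within the allowance. This step is not among the 296 steps counted.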